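`C[C:7]#[N+:6][CH-:8]/[C:9](C)=[N:4]/C(F)F`

As drawn, a methyl group sits on C7, another methyl group sits on C9 next to N4, and a difluoromethyl group sits on N4 itself: `C[C:7]#[N+:6][CH-:8]/[C:9](C)=[N:4]/C(F)F>>C[c:7]1[n:6][cH:8][c:9](C)[n:4]1C(F)F`.

As drawn, from left to right, this step is a ring closure of a C-imidoyl nitrile ylide to an imidazole.

The left side is an open chain, neutral overall, with two formal charges side by side: plus on N6 and minus on C8, which carries one hydrogen. C7 and N6 are joined by a triple bond, and C9 and N4 by a double bond. C7 and N4 are the two ends of the five-atom stretch C7, N6, C8, C9, N4. The right side is an imidazole, a five-membered ring holding two nitrogens, with no formal charge left on any atom. The ring closes where C7-N4 forms, the one new bond of the step, and no bond is lost outright. In a drawing of the ring with localised double bonds, C8-C9, a single bond on the left, rises to a double bond, and C9-N4 drops to a single bond. In that same drawing, C7-N6 goes from triple to double.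

The geometries, the harmonic frequencies and the energies all come from one level, B3LYP-D3(BJ)/def2-SVP in the gas phase; the class is one in which one molecule becomes another; both reaction energies are differences between the reactant and the product, each at its lowest located minimum, product side less reactant side. This step has an electronic reaction energy of -55.6 kcal/mol; with zero-point energy it stands at -52.6 kcal/mol: a correction of +3.0 kcal/mol. Every vibration keeps some energy even at absolute zero, its zero-point energy; the number of molecules stays the same, so no free motion is traded for vibration: the correction comes from vibrations that have grown stiffer or softer. Leaving the class aside and counting all 14,077 computed steps in which one molecule becomes another, none larger than 26 non-hydrogen atoms, 0.0 kcal/mol is the median correction, and from -0.9 kcal/mol to +1.8 kcal/mol lie four in five; so a step of no known class is estimated by its electronic reaction energy unchanged, with 1.8 kcal/mol as the margin. The 43 steps counted for this class have their median correction at +3.0 kcal/mol, and four in five of the corrections lie between +2.7 kcal/mol and +3.3 kcal/mol; this step lies inside that range. With the class known, add 3.0 kcal/mol to a further step's electronic reaction energy to get the one with zero-point energy, with a margin of 0.3 kcal/mol, as far as that range reaches from the median; a margin here is on the correction alone, not on the reaction energy's own accuracy. Worked on this step, the rule by the count of molecules keeps -55.6 kcal/mol; computed: -52.6 kcal/mol; 3.0 kcal/mol apart, outside the count's margin of 1.8 kcal/mol. The class's rule on this step: -55.6 kcal/mol plus 3.0 kcal/mol gives -52.6 kcal/mol, which is the computed value to the tenth; the nearer estimate is the class's.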